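On the left of `CC[CH:7]=[N+:4]=[N-:3].CC[C:1]#[C:9]C>>CC[C@@H:7]1[N:4]=[N:3][C:9](C)=[C:1]1CC`, an ethyl group and one hydrogen sit on C7, the carbon end of the chain C7, N4, N3. The terminal nitrogen N3 carries no group. The alkyne has an ethyl group on C1 and a methyl group on C9.

The step drawn here, read from left to right, is a 1,3-dipolar cycloaddition of a diazo compound to an alkyne.

Which bonds must change? C7-C1 forms and N3-C9 forms, and a ring of five atoms closes. In the same step C7-N4 drops to a single bond and C1-C9 drops to a double bond.

How high should the climb be? The forecaster reasoned that the alkyne offered no acceptor group, so the orbital gap should be large. Groups on both ends of the reacting pair should add a further cost. The alkyne should also pay distortion energy to bend into the cyclic geometry. The forecaster expected a barrier clearly above that of an ester-activated alkyne.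

And how far down should the step lead? The forecaster expected a strongly exothermic reaction. Two sigma bonds would replace one carbon-carbon pi bond and the weak pi framework of the diazo group.

To put numbers on both questions, unless something else is named, barriers are counted from the separated molecules and given in electronic energy, in the gas phase, at ωB97M-V/def2-TZVP//B3LYP-D3(BJ)/def2-SVP.

What does the bare saddle point cost? The calculation arrives at a barrier of 17.1 kcal/mol at ωB97M-V/def2-TZVP//B3LYP-D3(BJ)/def2-SVP in the gas phase, in electronic energy, above the separated molecules. The blind forecast of 24.0 kcal/mol for the barrier in electronic energy above the separated molecules at ωB97M-V/def2-TZVP//B3LYP-D3(BJ)/def2-SVP in the gas phase came out 6.9 kcal/mol too high.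

What happens as the kind of energy is changed, one term at a time? Zero-point energy enters first, with a barrier of 18.2 kcal/mol at ωB97M-V/def2-TZVP//B3LYP-D3(BJ)/def2-SVP in the gas phase, in electronic energy with zero-point energy, above the separated molecules. Enthalpy comes next, with a barrier of 17.6 kcal/mol at ωB97M-V/def2-TZVP//B3LYP-D3(BJ)/def2-SVP in the gas phase, in enthalpy, above the separated molecules. The harmonic free energy then yields a barrier of 31.8 kcal/mol at ωB97M-V/def2-TZVP//B3LYP-D3(BJ)/def2-SVP in the gas phase, in free energy (harmonic, 1 atm), above the separated molecules.

The vibrations can also be treated another way. The treatment of low modes after Grimme gives each vibration an entropy between that of a harmonic oscillator and that of a free rotor, closer to the rotor the softer the vibration, while zero-point energy and enthalpy stay harmonic. This treatment yields a barrier of 31.6 kcal/mol at ωB97M-V/def2-TZVP//B3LYP-D3(BJ)/def2-SVP in the gas phase, in free energy (low modes after Grimme, 1 atm), above the separated molecules.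

The standard state is the last term to change. The same treatment of low modes then comes to a barrier of 29.7 kcal/mol at ωB97M-V/def2-TZVP//B3LYP-D3(BJ)/def2-SVP in the gas phase, in free energy (low modes after Grimme, 1 M), above the separated molecules. The harmonic treatment stands at a barrier of 29.9 kcal/mol at ωB97M-V/def2-TZVP//B3LYP-D3(BJ)/def2-SVP in the gas phase, in free energy (harmonic, 1 M), above the separated molecules.

From where is the climb counted? The two molecules also form a complex, a minimum at the reactant end of the path and a zero of its own. From there the same saddle point shows a barrier of 20.5 kcal/mol at ωB97M-V/def2-TZVP//B3LYP-D3(BJ)/def2-SVP in the gas phase, in electronic energy, above the complex of the two partners. The count in free energy shows a barrier of 22.8 kcal/mol at ωB97M-V/def2-TZVP//B3LYP-D3(BJ)/def2-SVP in the gas phase, in free energy (low modes after Grimme, 1 atm), above the complex of the two partners.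

Where does the step lead? The path closes with a -52.8 kcal/mol reaction energy at ωB97M-V/def2-TZVP//B3LYP-D3(BJ)/def2-SVP in the gas phase, in electronic energy, between the minima at the two ends of the path. The calculation also has a -48.5 kcal/mol reaction energy at B3LYP-D3(BJ)/def2-SVP in the gas phase, in electronic energy, between the minima at the two ends of the path. The two sides stand apart by a -58.8 kcal/mol reaction energy at ωB97M-V/def2-TZVP//B3LYP-D3(BJ)/def2-SVP in the gas phase, in electronic energy, between the separate, relaxed molecules of the two sides. The blind forecast of -50.0 kcal/mol for the reaction energy in electronic energy between the separate, relaxed molecules of the two sides at ωB97M-V/def2-TZVP//B3LYP-D3(BJ)/def2-SVP in the gas phase came out 8.8 kcal/mol too high.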